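`C/[N+:1]([CH2-:6])=[CH:8]/[C:9](C)=O.OC[C:4]#[CH:3]>>C[N:1]1[CH2:6][CH:3]=[C:4](CO)[C@@H:8]1[C:9](C)=O`

`C/[N+:1]([CH2-:6])=[CH:8]/[C:9](C)=O.COB(OC)[C:4]#[CH:3]>>COB(OC)[C:4]1=[CH:3][CH2:6][N:1](C)[C@@H:8]1[C:9](C)=O`

The two reactions shown share their class: either one, taken from left to right as drawn, is a 1,3-dipolar cycloaddition of an azomethine ylide to an alkyne.

One group separates the two structures: the hydroxymethyl member carries a hydroxymethyl group on C4, and the dimethoxyboryl member carries a dimethoxyboryl group on C4, joined through boron. The left-hand side of each reaction holds two molecules. One is the azomethine ylide, with a positive charge on N1, a negative charge on the methylene end C6, and a double bond from N1 to C8, which bears the acetyl group. The other is the terminal alkyne, with a triple bond between C3 and C4. The right-hand side holds one uncharged molecule, a five-membered ring of N1, C6, C3, C4 and C8. In both members, C8-C4 and C6-C3 are the new bonds, and no bond is lost outright. C3-C4 is a double bond on the right, and the nitrogen's double bond to C8 is a single bond there. The changed group stands on C4 on both sides, directly on an atom whose bonds change: on the left C4 is an alkyne carbon, and on the right it is a ring carbon, bonded to C8.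

In the solvent model no structure is relaxed again: reactants and products stand as optimised in the gas phase; a difference of 1.0 kcal/mol or less is too close to call; above that, the lower reaction energy is the more negative or less positive one; the reaction energies compared are electronic ones, from the single level B3LYP-D3(BJ)/def2-SVP; for both members the reaction energy is taken between the separate, relaxed molecules of the two sides, right-hand side less left-hand side.

The hydroxymethyl member's reaction energy in the gas phase amounts to -74.8 kcal/mol, the dimethoxyboryl member's to -63.9 kcal/mol, so that the hydroxymethyl member lies 10.9 kcal/mol lower.

In a conductor-like polarizable continuum model of acetonitrile the reaction energy of the hydroxymethyl member is -67.4 kcal/mol and that of the dimethoxyboryl member -58.3 kcal/mol; the difference comes to 9.1 kcal/mol, and the lower value belongs to the hydroxymethyl member.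

The dimethoxyboryl member's reaction energy less the hydroxymethyl member's equals the energy of an exchange on paper, in which the dimethoxyboryl member's reaction runs forwards and the hydroxymethyl member's backwards.

The hydroxymethyl member's reaction energy shifts by +7.4 kcal/mol between the gas phase and the conductor-like model of acetonitrile; the dimethoxyboryl member's shifts by +5.6 kcal/mol; the difference was +10.9 kcal/mol and becomes +9.1 kcal/mol: a change of 1.8 kcal/mol.

The count for this class covers 545 pairs built from 374 reactions: by size, reaction energies shift by 4.2 kcal/mol in the median and differences change by 0.8 kcal/mol; eight in ten differences change by no more than 1.5 kcal/mol; a lower member is named in the gas phase in 468 pairs; in the conductor-like model of acetonitrile that member stays lower in 444, gives way in none, and the call is too close in 24; this pair was itself counted.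

For a pair of the class that was not counted, no correction is applied: the difference in the gas phase is taken over in the conductor-like model of acetonitrile, and eight times out of ten that misses by 1.5 kcal/mol or less; of the 468 ranked pairs the ranking survives in 444; the 0.8 kcal/mol of a difference compares with 4.2 kcal/mol for a reaction energy on its own: at least double; the 1.5 kcal/mol reflects how the differences scatter, not how accurate the continuum model is.

For this pair the rule is off by 1.8 kcal/mol, a miss outside the 1.5 kcal/mol that covers eight pairs in ten; in the gas phase as in the conductor-like model of acetonitrile, the lower reaction energy belongs to the hydroxymethyl member.

How often such an estimate holds was counted on some computed cases of the class; for further cases it may hold less often.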